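How close can a forecast made from the drawn structures alone come to what the calculation gives for this ring closure?

Let us take it slowly, beginning with what the forecaster could see. It saw the two structures, the bonds that change, the level and the medium, and it saw none of the calculation's numbers. The drawing shows two molecules. Partner A is `[O:4]=[C:1](O)O`, which bears C1 and O4, and partner B is `C[C:9](C)=[NH:8]`, which bears N8 and C9. Now read the product as you would at the blackboard. It is a ring of four atoms, C9, O4, C1 and N8. C9 keeps its two methyl groups, and C1 keeps its two hydroxyl groups and gains N8 as a fourth neighbour. N8-C1 and C9-O4 form, while C1-O4 drops to a single bond and C9-N8 drops to a single bond.

Next, follow the forecaster's thinking. The forecaster reasoned that joining two closed-shell double bonds into such a ring in a single step would be intrinsically unfavourable. It concluded that the barrier would be a demanding one. The forecaster reasoned that N8 would be the most nucleophilic site present and that C1 would be an electrophilic carbonyl carbon. It expected N8-C1 to be close to a partially formed single bond at the transition state. The forecaster judged O4 to be a modest nucleophile. It expected C9-O4 to be the weaker contact and to stay considerably longer at the transition state. The forecaster assumed that the step would be endothermic or close to thermoneutral at best. It concluded that the transition state should be late and should resemble the product.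

With that in mind, open the calculation and take one item at a time, geometry to begin with. How far apart do the reacting atoms stand at the top of the path? The optimised saddle point has an N8-C1 distance of 1.61 Å at the transition state. The forecast of 1.65 Å for N8-C1 was 0.04 Å too long, which counts as a hit. Turning to the other new bond, the same structure has a C9-O4 distance of 2.10 Å. The forecast of 2.00 Å for C9-O4 was 0.10 Å too short, which counts as a hit. For scale, the finished ring carries an N8-C1 distance of 1.45 Å at the product end of the path and a C9-O4 distance of 1.45 Å.

Distances give us the geometry, and the next question is how far the bonding itself has come. Here by bond order is meant the Wiberg bond order in the IAO basis, by charge the IAO charge, at B3LYP-D3(BJ)/def2-SVP. The saddle point carries a bond order of 0.70 for N8-C1 at the transition state and a bond order of 0.25 for C9-O4. The other two changing bonds stand at a bond order of 1.21 for C1-O4 and a bond order of 1.36 for C9-N8. N8-C1 has made 72% of its change in bond order, and C9-O4 has made 28% of its change in bond order. On average the two forming bonds stand at 50% of their change in bond order. The blind forecast that the transition state would be late does not hold: the saddle point is central.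

What does the motion across the saddle point look like? The structure has a single imaginary frequency of 634i cm-1. N8-C1 makes up 37% of the stretching of the two forming bonds in the imaginary mode, and C9-O4 makes up 63% of the stretching of the two forming bonds in the imaginary mode.

And the charges? Partner A has taken up 0.37 e of charge at the transition state, and partner B has given up 0.37 e of charge at the transition state. At O4 the calculation has -0.50 e on O4 at the reactant end of the path and -0.67 e on O4 at the transition state. At C9 the same two points carry 0.23 e on C9 at the reactant end of the path and 0.37 e on C9 at the transition state.

Finally, how much does the climb cost? A word on the convention comes first: unless something else is named, an energy here is an electronic energy at ωB97M-V/def2-TZVP on geometries from B3LYP-D3(BJ)/def2-SVP in the gas phase, and a barrier is counted from the separated molecules. Bending the molecules into shape begins with 42.9 kcal/mol of electronic energy to distort partner A into its transition-state shape at B3LYP-D3(BJ)/def2-SVP in the gas phase. Partner B needs 8.5 kcal/mol of electronic energy to distort partner B into its transition-state shape at B3LYP-D3(BJ)/def2-SVP in the gas phase. Against these costs stands an electronic interaction energy of -7.4 kcal/mol between the two distorted partners at the transition state at B3LYP-D3(BJ)/def2-SVP in the gas phase. A first value for the climb is a barrier of 44.1 kcal/mol in electronic energy above the separated molecules at B3LYP-D3(BJ)/def2-SVP in the gas phase. The reference value for this step is a barrier of 44.9 kcal/mol in electronic energy above the separated molecules at ωB97M-V/def2-TZVP//B3LYP-D3(BJ)/def2-SVP in the gas phase. The blind forecast of 36.0 kcal/mol for the barrier in electronic energy above the separated molecules at ωB97M-V/def2-TZVP//B3LYP-D3(BJ)/def2-SVP in the gas phase was 8.9 kcal/mol too low.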